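On the left, a methyl group and a silicon bearing a cyclobutyl group flank the carbonyl carbon of `C[C:9](=[O:5])[SiH2:2]C1CCC1`; on the right stands `C[C:9][O:5][SiH2:2]C1CCC1`. As drawn, from left to right, this step is a 1,2-shift of silicon from carbon to oxygen in an acylsilane. In the reactant, C9 has a double bond to O5 and a single bond to Si2, and its remaining bond goes to the methyl group. Si2 carries two hydrogens and the cyclobutyl group beside its bond to C9. O5 is a terminal oxygen. In the product, the atoms C9, O5 and Si2 form a chain with the oxygen in the middle. Si2-O5 is the new bond, and Si2-C9 is lost. C9-O5 drops to a single bond. C9 now stands as a carbene carbon, drawn with two bonds and no charge, and O5 is a bridging oxygen between carbon and silicon. Each reaction energy is the difference between the reactant and the product, each at its lowest located minimum: what the product side has, less what the reactant side has; geometries, harmonic frequencies and energies are all computed at B3LYP-D3(BJ)/def2-SVP in the gas phase; the class is one in which one molecule becomes another; each species counts as an ideal gas at 1 atm, 298.15 K. The correction of this step is -0.8 kcal/mol: its reaction energy is 33.0 kcal/mol in electronic energy and 32.2 kcal/mol in free energy. The number of molecules stays the same, so translation and nearly all rotation carry over: the entropy term alone comes to -0.2 kcal/mol; the rest of the correction, -0.6 kcal/mol, is zero-point energy and thermal enthalpy. Across all classes, over 14,077 computed steps in which one molecule becomes another (none larger than 26 non-hydrogen atoms), the median of the corrections is 0.0 kcal/mol and four in five fall between -1.7 kcal/mol and +2.8 kcal/mol; without a class to go by, the estimate is the electronic reaction energy itself, give or take 2.8 kcal/mol. For the 105 steps counted in this class alone the correction has a median of -0.8 kcal/mol and spans -1.5 kcal/mol to -0.1 kcal/mol in four cases of five; the step told here stands inside that range. On a further step of the class the estimate of the reaction energy in free energy is its electronic reaction energy less 0.8 kcal/mol, give or take 0.7 kcal/mol, that range's farthest reach from its median; both margins are on the correction between the two kinds of energy, neither on the level's own error. Worked on this step, the rule by the count of molecules keeps 33.0 kcal/mol; computed: 32.2 kcal/mol; 0.8 kcal/mol apart, inside the count's margin of 2.8 kcal/mol. With the class's median, 33.0 kcal/mol less 0.8 kcal/mol, the estimate for this step, 32.2 kcal/mol, meets the computed value to the tenth; on this step the class's rule is the closer of the two.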